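What happens to the atoms of this propargylic sulfenate, and how high is the barrier?

Begin with the groups on and next to the reacting atoms in the drawn reaction, `CC(C)(C)C[S:3][O:7][CH2:9][C:8]#[CH:4]>>CC(C)(C)C[S@:3]([CH:4]=[C:8]=[CH2:9])=[O:7]`. As drawn, from left to right, this step is a [2,3]-sigmatropic rearrangement of a propargylic sulfenate to an allenyl sulfoxide.

Take the reactant from its sulfur end. S3 has two single bonds: one to a neopentyl group, which is a methylene carbon bonded to a tert-butyl group, and one to O7. O7 in turn is bonded to C9. C9 is a methylene carbon with two hydrogens, and it stands next to the alkyne. C8 is the inner alkyne carbon and bears no hydrogen, while C4 is the outer alkyne carbon and bears one hydrogen. The molecule has no ring and no formal charge. The neopentyl group stays on S3 in both structures, and none of its bonds changes.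

Now the bonds between the reacting atoms. Five of them change. C4-S3 forms, a new bond between the sulfur and the outer alkyne carbon. At the other end of the propargylic unit, C9-O7 breaks. The remaining three bonds change order as drawn: O7-S3 rises to a double bond, C8-C9 rises to a double bond, and C4-C8 goes from a triple bond to a double bond. At the saddle point the reacting atoms form a ring of five atoms: S3, O7, C9, C8 and C4.

What is new in the product is the allene running from C4 through C8 to C9, with C9 as its methylene end, and a sulfoxide at S3, which now bears the neopentyl group, O7 and C4 and is drawn as a stereocentre.

Counted from the reactant at its lowest located minimum: electronic energies, gas phase, geometries from B3LYP-D3(BJ)/def2-SVP throughout. At M06-2X/def2-TZVP this step's barrier is 25.0 kcal/mol, at ωB97M-V/def2-TZVP 23.1 kcal/mol: a move by -1.9 kcal/mol. The class's own record, 66 steps computed alike: a median move of -1.8 kcal/mol, eight of ten from -2.5 kcal/mol to -1.5 kcal/mol: this step lies inside that span. A next step of this class computed alike: its barrier at M06-2X/def2-TZVP plus the class's median, give or take 0.7 kcal/mol, is what to expect at ωB97M-V/def2-TZVP: it held in eight of ten or more of these steps. For this step the sum is 23.2 kcal/mol and the barrier at ωB97M-V/def2-TZVP 23.1 kcal/mol: 0.1 kcal/mol apart, within the allowance; taken as it is, the barrier at M06-2X/def2-TZVP misses that at ωB97M-V/def2-TZVP by 1.9 kcal/mol; this step is one of the 66 steps counted.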